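`COC(=O)[N:4]=[N+:6]=[N-:2].O=C[CH:8]=[CH2:9]>>COC(=O)[N:4]1[N:6]=[N:2][C@@H:8](C=O)[CH2:9]1`

`COC(=O)[N:4]=[N+:6]=[N-:2].NC(=O)[CH:8]=[CH2:9]>>COC(=O)[N:4]1[N:6]=[N:2][C@@H:8](C(N)=O)[CH2:9]1`

Each of the two reactions drawn here, read from left to right, is a 1,3-dipolar cycloaddition of an azide to an alkene.

The single change between the two structures is one group: a formyl group in the formyl member, a carbamoyl group in the carbamoyl member. The alkene partner is acrolein in the formyl member and acrylamide in the carbamoyl member. In each alkene, C9 is the unsubstituted methylene end and C8 is the neighbouring alkene carbon. The azide partner is methyl azidoformate in both members. Its three nitrogen atoms run in the chain N4, N6, N2, with N4 bonded to the carbonyl carbon of the methyl ester group and N2 at the free end. The same two bonds form in each reaction: N4-C9 and N2-C8. No drawn bond breaks outright; N4-N6 drops to a single bond, and C9-C8 drops to a single bond. The changed group stands directly on C8, an atom that gains a new bond. Each product is a five-membered ring of N4, N6, N2, C8 and C9, with the methyl ester group on N4, a double bond joining N6 and N2, and C8 bearing a hydrogen and the formyl or carbamoyl group.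

The geometries come from B3LYP-D3(BJ)/def2-SVP for both levels; which barrier is the lower is said only for gaps over 1.0 kcal/mol; either member's barrier starts from the separated molecules; the numbers compared are electronic energies in the gas phase.

The barriers at B3LYP-D3(BJ)/def2-SVP are 11.2 kcal/mol for the formyl member and 10.4 kcal/mol for the carbamoyl member: the two lie 0.8 kcal/mol apart, too close to call.

At ωB97M-V/def2-TZVP, the formyl member has a barrier of 18.6 kcal/mol and the carbamoyl member one of 17.5 kcal/mol, a gap of 1.1 kcal/mol with the carbamoyl member as the lower.

Set against B3LYP-D3(BJ)/def2-SVP, ωB97M-V/def2-TZVP moves the formyl member's barrier by +7.4 kcal/mol and the carbamoyl member's by +7.1 kcal/mol; the gap, the carbamoyl member's barrier less the formyl member's, goes from -0.8 kcal/mol to -1.1 kcal/mol: a move of 0.3 kcal/mol.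

Over 490 counted pairs, made of 505 reactions of this class, the median size of a barrier's move is 6.2 kcal/mol, that of a gap's move 0.4 kcal/mol; 0.8 kcal/mol or less is the move of eight gaps in ten; 278 of the pairs have a gap that is called at B3LYP-D3(BJ)/def2-SVP: at ωB97M-V/def2-TZVP the order is kept in 240 of these, turned round in none and too close to call in 38; this pair is among those counted.

Should a further pair of this class come up, the estimate of the gap at ωB97M-V/def2-TZVP is the gap at B3LYP-D3(BJ)/def2-SVP, to within 0.8 kcal/mol in eight cases of ten; against a gap's 0.4 kcal/mol, a barrier's own median move is 6.2 kcal/mol: twice as much or more; these numbers leave aside how near either level comes to the truth.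

With 0.3 kcal/mol, the move of this pair's gap lies within the allowance of 0.8 kcal/mol; and an order that cannot be called at B3LYP-D3(BJ)/def2-SVP is called at ωB97M-V/def2-TZVP: the lower barrier is the carbamoyl member's.

How often such an estimate holds was counted on some computed cases of the class; for further cases it may hold less often.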